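`CC(C)(C)[C@@H:2]([C:6](C)=[O:4])[SiH3:5]`

A tert-butyl group, a silyl group and a hydrogen sit on C2 of the ketone `CC(C)(C)[C@@H:2]([C:6](C)=[O:4])[SiH3:5]`, and C2 is bonded to the carbonyl carbon C6, which also bears a methyl group; the product is the silyl enol ether `CC(C)(C)/[CH:2]=[C:6](\C)[O:4][SiH3:5]`. As drawn, from left to right, this step is a 1,3-shift of a silyl group from carbon to oxygen. Si5 bears three hydrogens, and C2 is a stereocentre in the ketone. On the product side the Si5-O4 bond is new, and the Si5-C2 bond is gone. C2-C6 rises to a double bond and C6-O4 drops to a single bond. O4, the carbonyl oxygen of the ketone, is an ether oxygen in the product, bonded to C6 and Si5. C2 is an alkene carbon bearing the tert-butyl group and a hydrogen, and the drawn double bond places that tert-butyl group cis to the methyl group on C6. By reaction energy is meant the difference between the reactant and the product, each at its lowest located minimum; the energies are electronic, in the gas phase; one set of geometries, optimised at B3LYP-D3(BJ)/def2-SVP, serves both levels. This step's reaction energy is -7.2 kcal/mol at B3LYP/def2-SVP and -4.4 kcal/mol at B3LYP-D3(BJ)/def2-SVP; that is a shift of +2.8 kcal/mol. For this class (203 counted steps), the median shift is +1.4 kcal/mol, with eight of ten between +0.2 kcal/mol and +2.8 kcal/mol; among those counted, this step lies at the upper end of that span. As to a further step of the class, the reaction energy at B3LYP-D3(BJ)/def2-SVP is estimated as the one at B3LYP/def2-SVP plus 1.4 kcal/mol, allowing 1.4 kcal/mol (how far the span above reaches from its median); the margin is on the shift between the two levels alone, not on how accurate either level is. On this step: -7.2 kcal/mol plus 1.4 kcal/mol gives -5.8 kcal/mol; the value computed at B3LYP-D3(BJ)/def2-SVP is -4.4 kcal/mol; 1.4 kcal/mol apart, inside the margin.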